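Trust the drawing and nothing else: `c1cc([C:8]#[C:2][CH2:3][B:5]2OCCO2)co1.FC(F)(F)[CH:9]=[O:4]>>FC(F)(F)[C@@H:9]([C:8](c1ccoc1)=[C:2]=[CH2:3])[O:4][B:5]1OCCO1`

C8 carries the furan ring and is triply bonded to C2. C2 is joined to C3, a methylene carbon, and C3 holds B5, the boron of a five-membered ring that also contains two oxygens and two carbons. On the other partner, C9 bears the trifluoromethyl group and one hydrogen and is double-bonded to O4. As drawn, from left to right, this step is a propargylboration of an aldehyde, in which the far end of the triple bond takes the carbonyl carbon over a ring of six.

Follow the labels round: C8, C2, C3, B5, O4, C9, and back to C8. Comparing the two sides of the arrow, C8-C9 and B5-O4 are new bonds, and C3-B5 breaks. O4-C9 drops to a single bond. C2-C3 rises to a double bond. C8-C2, a triple bond on the left, is drawn as a double bond on the right. The furan ring, the trifluoromethyl group and the boron ring appear unchanged on both sides. The drawing says what is made and lost, and a sceptic asks about everything else.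

Two conventions come next. The level is B3LYP-D3(BJ)/def2-SVP in the gas phase, the energies are given in electronic energy and a barrier is counted from the complex of the two partners, unless something else is named. The bond orders are of Wiberg's kind, in the IAO basis and the charges are IAO charges.

How far apart are B5 and O4, and C8 and C9, on the way up? 25% into the stretch of the path in which the bonds change, the electronic energy at B3LYP-D3(BJ)/def2-SVP in the gas phase stands at 11.6 kcal/mol above the complex of the two partners; C8-C9 is 2.56 Å long (bond order 0.09), B5-O4 is 1.91 Å long (0.32), C3-B5 is 1.63 Å long (0.85).

Where does the transition state lie? The transition state is reached at 48% of the stretch of the path in which the bonds change.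

How high is it? The climb comes out as a barrier of 14.4 kcal/mol above the complex of the two partners, in electronic energy at B3LYP-D3(BJ)/def2-SVP in the gas phase. Beside it stands a barrier of 17.4 kcal/mol above the complex of the two partners, in electronic energy at ωB97M-V/def2-TZVP//B3LYP-D3(BJ)/def2-SVP in the gas phase.

Is the transition state early or late, going by the bonds? Judged by how far the bond changes have come at the transition state, 37% on average (under 40% early, over 60% late), the transition state is early; the per cent of the stretch says where it lies on the way, which is another measure.

Is B5-O4 or C8-C9 the further along at that saddle point? At the transition state, C8-C9 is less advanced than B5-O4.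

And B5-O4 against C3-B5 there? B5-O4 is further along than C3-B5 at the transition state.

Does B5 take O4 first, or let go of C3 first, or do both happen together? Along the path B5-O4 changes before C3-B5.

Where in the stretch does each of these two make its change? B5-O4 has made half of its change by 41% of the stretch of the path in which the bonds change. C3-B5 has made half of its change by 65% of that stretch. Along the path the bonds change in one stage.

Past the saddle point, does C3 keep any hold on B5? 99% into the stretch of the path in which the bonds change, the electronic energy at B3LYP-D3(BJ)/def2-SVP in the gas phase stands at 15.3 kcal/mol below the complex of the two partners; C8-C9 is 1.57 Å long (bond order 0.90), B5-O4 is 1.37 Å long (1.07), C3-B5 is 2.45 Å long (0.09).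

At 99% of that stretch the path is not yet at its end: the energy there lies 18.7 kcal/mol above the minimum at the product end of the path. The calculation gives a reaction energy that comes to -34.0 kcal/mol between the minima at the two ends of the path, in electronic energy at B3LYP-D3(BJ)/def2-SVP in the gas phase.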